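In `CO[c:7]1[cH:4][cH:1]o[cH:5]1.Fc1cccc([CH:8]=[O:3])c1>>CO[C:7]1=[CH:4][C@H:1]2O[C@@H:5]1[O:3][C@@H:8]2c1cccc(F)c1`, the methoxy group sits on C7, right beside the reacting carbon C5, and the ring oxygen links C5 to the other reacting carbon, C1. On the aldehyde, C8 carries a hydrogen and a fluorinated phenyl ring, and O3 is double-bonded to C8. C1-C8 and C5-O3 are the two new bonds. C8-O3, C1-C4 and C5-C7 drop to single bonds, and C4-C7 rises to a double bond. The transition state is exo, and the reacting atoms form a ring of six.

As drawn, from left to right, this step is a hetero-Diels-Alder reaction of a diene with a heterodienophile.

The forecaster reasoned that the furan would have to give up its ring stabilisation. It argued that the aldehyde would lose a strong carbon-oxygen pi bond and its conjugation with the arene. The forecaster expected the methoxy group and the fluorine to lower the barrier, but it thought that help would go only so far with a carbonyl partner and no catalyst. The forecaster concluded that those losses would nearly cancel the bond gains, leaving the reaction close to level.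

How high is the barrier, then? One saddle point can be quoted in several ways, and I start with the plainest. For the numbers, what follows is electronic energy at ωB97M-V/def2-TZVP on geometries from B3LYP-D3(BJ)/def2-SVP in the gas phase, with each barrier counted from the separated molecules, wherever nothing else is named. The calculation arrives at a 24.9 kcal/mol barrier at ωB97M-V/def2-TZVP//B3LYP-D3(BJ)/def2-SVP in the gas phase, in electronic energy, above the separated molecules. The blind forecast of 29.0 kcal/mol for the barrier in electronic energy above the separated molecules at ωB97M-V/def2-TZVP//B3LYP-D3(BJ)/def2-SVP in the gas phase lies 4.1 kcal/mol over the calculated value.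

Now for the other kinds of energy. With zero-point energy comes a 26.2 kcal/mol barrier at ωB97M-V/def2-TZVP//B3LYP-D3(BJ)/def2-SVP in the gas phase, in electronic energy with zero-point energy, above the separated molecules. Enthalpy gives a 25.6 kcal/mol barrier at ωB97M-V/def2-TZVP//B3LYP-D3(BJ)/def2-SVP in the gas phase, in enthalpy, above the separated molecules.

The free energy of activation is the gap in Gibbs energy between the saddle point and the starting molecules, the quantity that enters a rate.

The harmonic treatment gives a 39.2 kcal/mol barrier at ωB97M-V/def2-TZVP//B3LYP-D3(BJ)/def2-SVP in the gas phase, in free energy (harmonic, 1 atm), above the separated molecules. Grimme's handling of the low modes brings a 40.4 kcal/mol barrier at ωB97M-V/def2-TZVP//B3LYP-D3(BJ)/def2-SVP in the gas phase, in free energy (low modes after Grimme, 1 atm), above the separated molecules. A change of standard state gives a 37.3 kcal/mol barrier at ωB97M-V/def2-TZVP//B3LYP-D3(BJ)/def2-SVP in the gas phase, in free energy (harmonic, 1 M), above the separated molecules. The same change with the low modes handled that way gives a 38.5 kcal/mol barrier at ωB97M-V/def2-TZVP//B3LYP-D3(BJ)/def2-SVP in the gas phase, in free energy (low modes after Grimme, 1 M), above the separated molecules.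

Next, keep the geometries and change the method. The barrier in electronic energy above the separated molecules in the gas phase, always with the saddle point and the minima on both sides as optimised at B3LYP-D3(BJ)/def2-SVP, comes to 24.2 kcal/mol at B3LYP-D3(BJ)/def2-SVP, 24.6 kcal/mol at M06-2X/6-311+G(d,p), 22.8 kcal/mol at M06-2X/6-31G(d), 26.1 kcal/mol at M06-2X/def2-TZVP and 24.9 kcal/mol at ωB97M-V/def2-TZVP. Taken one at a time, set against B3LYP-D3(BJ)/def2-SVP, M06-2X/6-311+G(d,p)//B3LYP-D3(BJ)/def2-SVP moves the barrier, counted from the separated molecules, by 0.4 kcal/mol: the two values count as about the same; both barriers are in electronic energy in the gas phase. In the second case, set against B3LYP-D3(BJ)/def2-SVP, M06-2X/6-31G(d)//B3LYP-D3(BJ)/def2-SVP lowers the barrier, counted from the separated molecules, by 1.4 kcal/mol; both barriers are in electronic energy in the gas phase. In the third, set against B3LYP-D3(BJ)/def2-SVP, M06-2X/def2-TZVP//B3LYP-D3(BJ)/def2-SVP raises the barrier, counted from the separated molecules, by 1.9 kcal/mol; both barriers are in electronic energy in the gas phase.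

Solvent comes last. At B3LYP-D3(BJ)/def2-SVP, in electronic energy, a conductor-like polarizable continuum model of acetonitrile in place of the gas phase moves the barrier, counted from the separated molecules, by 0.1 kcal/mol: the two values count as about the same. Then, at B3LYP-D3(BJ)/def2-SVP, in electronic energy, the SMD (solvation model based on density) continuum model of acetonitrile in place of the gas phase moves the barrier, counted from the separated molecules, by 0.6 kcal/mol: the two values count as about the same. For the other solvent, at B3LYP-D3(BJ)/def2-SVP, in electronic energy, a conductor-like polarizable continuum model of toluene in place of the gas phase moves the barrier, counted from the separated molecules, by 0.0 kcal/mol: the two values count as about the same. Finally, at B3LYP-D3(BJ)/def2-SVP, in electronic energy, the SMD (solvation model based on density) continuum model of toluene in place of the gas phase moves the barrier, counted from the separated molecules, by 0.0 kcal/mol: the two values count as about the same.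

That leaves where the step leads. The path has an 8.8 kcal/mol reaction energy at ωB97M-V/def2-TZVP//B3LYP-D3(BJ)/def2-SVP in the gas phase, in electronic energy, between the minima at the two ends of the path. The step also has a -1.8 kcal/mol reaction energy at ωB97M-V/def2-TZVP//B3LYP-D3(BJ)/def2-SVP in the gas phase, in electronic energy, between the separate, relaxed molecules of the two sides. The blind forecast of -3.0 kcal/mol for the reaction energy in electronic energy between the separate, relaxed molecules of the two sides at ωB97M-V/def2-TZVP//B3LYP-D3(BJ)/def2-SVP in the gas phase lies 1.2 kcal/mol under the calculated value and counts as a hit.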